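`C[C:4]1=[CH:6][C:8](=O)[C@:2]1(C)Oc1ccccc1`

Notes to self, cyclobutenone ring opening. Start with the groups. C2 carries a methyl group and a phenoxy group and is bonded to C4 and to the carbonyl carbon C8. Those are four different neighbours, so C2 is a stereocentre. C4 carries the second methyl group and is double-bonded to C6. C6 carries one hydrogen and is bonded to C8, and C8 carries the carbonyl oxygen.

The step to work through is `C[C:4]1=[CH:6][C:8](=O)[C@:2]1(C)Oc1ccccc1>>C/[C:4]([CH:6]=[C:8]=O)=[C:2](\C)Oc1ccccc1`.

Left of the arrow there is a four-membered carbocycle with one double bond in it and a ketone carbon as one of its members. Right of the arrow that ring is gone: an open chain stands in its place, and the phenyl ring is the one ring left. Both sides have the same atoms, so this is an isomerisation and nothing leaves.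

Now go round the ring, bond by bond. C8-C2 breaks. It is the one bond that is lost outright, and no bond forms between atoms that were apart. The rest is a reshuffling of bond orders. C8-C6 rises to a double bond, which leaves C8 with two neighbours and a double bond to each, C6 and the oxygen: a ketene end. C4-C2 rises to a double bond. C6-C4 drops to a single bond.

Atom by atom, then. C2 starts with four neighbours and ends with three, the methyl group, the phenoxy oxygen and C4, so the stereocentre is gone. C8 starts with three neighbours and ends with two. C4 and C6 keep all their neighbours, and the two methyl groups and the phenoxy group stay on the carbons that carry them on the left.

No structure was relaxed in a solvent: each number there rests on single points at the gas-phase geometries and is set against the gas phase; energies are electronic, at B3LYP-D3(BJ)/def2-SVP, the barrier counted from the minimum at the reactant end of the path; 0.5 kcal/mol or less counts as about the same.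

In the calculation, opening the ring takes a barrier of 34.7 kcal/mol in the gas phase.

For acetonitrile, the conductor-like model raises the barrier by 0.9 kcal/mol; SMD raises it by 0.9 kcal/mol.

For toluene, the conductor-like model raises the barrier by 0.5 kcal/mol; SMD raises it by 0.5 kcal/mol: both count as about the same as in the gas phase.

Acetonitrile and toluene leave the barrier about where the other does, 0.4 kcal/mol apart, both in the conductor-like model.

The charges are IAO charges.

The labelled atoms are the ring carbons C2, C4, C6 and C8 of the reactant as drawn, and at them C8-C2 breaks, C8-C6 and C4-C2 rise to double bonds, and C6-C4 drops to a single bond.

Signs aside, the labelled atoms bear about as much charge at the transition state as at the reactant end of the path.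

In every 100 steps computed alike whose labelled atoms bear about as much charge, signs aside, at the transition state, acetonitrile in the conductor-like model lowers the barrier in 51, raises it in 16 and leaves it about the same in 33: this step belongs to the 16 with the higher barrier; in SMD acetonitrile raises this step's barrier.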